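`Br/[CH:1]=[CH:2]/[CH:7]=[CH2:5].O=C/[CH:4]=[CH:6]/C(F)(F)F`

Two carbon-carbon bonds have to be made: C5-C4 forms and C1-C6 forms. The drawn structures show what goes with them. In the diene `Br/[CH:1]=[CH:2]/[CH:7]=[CH2:5]` the bonds C5-C7 and C2-C1 each drop to a single bond, while C7-C2 between them rises to a double bond. In the alkene partner `O=C/[CH:4]=[CH:6]/C(F)(F)F` the bond C4-C6 drops to a single bond. C1 carries the bromine atom, C6 the trifluoromethyl group and C4 the aldehyde group, so the product `O=C[C@H:4]1[CH2:5][CH:7]=[CH:2][C@@H:1](Br)[C@@H:6]1C(F)(F)F` is a cyclohexene in which these three substituents stand on three neighbouring ring carbons.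

At the saddle point the reacting atoms C1, C2, C7, C5, C4 and C6 form a ring of six atoms, the diene is s-cis and the approach is endo. This saddle point and the minima on both sides were optimised at B3LYP-D3(BJ)/def2-SVP in the gas phase, and every other level named below is a single point on those structures. How high is the barrier at the level of the geometries, and what is the reaction energy there? What do the other levels give for the same quantities?

The convention comes before any energy: barriers are counted from the separated molecules; unless something else is named they are given in electronic energy, in the gas phase, at B3LYP-D3(BJ)/def2-SVP. The optimisation itself yields a barrier of 8.8 kcal/mol in electronic energy above the separated molecules at B3LYP-D3(BJ)/def2-SVP in the gas phase. Across the step it gives a -47.2 kcal/mol reaction energy in electronic energy between the separate, relaxed molecules of the two sides at B3LYP-D3(BJ)/def2-SVP in the gas phase.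

The survey begins with the two other levels built on the same functional. The Pople-type basis set leads to a barrier of 8.5 kcal/mol in electronic energy above the separated molecules at B3LYP-D3(BJ)/6-31G(d)//B3LYP-D3(BJ)/def2-SVP in the gas phase. Against the level of the geometries, going from B3LYP-D3(BJ)/def2-SVP to B3LYP-D3(BJ)/6-31G(d)//B3LYP-D3(BJ)/def2-SVP, in electronic energy in the gas phase, moves the barrier, counted from the separated molecules, by 0.3 kcal/mol, which counts as about the same. The reaction energy appears as a -46.6 kcal/mol reaction energy in electronic energy between the separate, relaxed molecules of the two sides at B3LYP-D3(BJ)/6-31G(d)//B3LYP-D3(BJ)/def2-SVP in the gas phase. The triple-zeta basis set then furnishes a barrier of 14.6 kcal/mol in electronic energy above the separated molecules at B3LYP-D3(BJ)/def2-TZVP//B3LYP-D3(BJ)/def2-SVP in the gas phase. Here going from B3LYP-D3(BJ)/def2-SVP to B3LYP-D3(BJ)/def2-TZVP//B3LYP-D3(BJ)/def2-SVP, in electronic energy in the gas phase, raises the barrier, counted from the separated molecules, by 5.8 kcal/mol. For the step as a whole this single point has a -37.8 kcal/mol reaction energy in electronic energy between the separate, relaxed molecules of the two sides at B3LYP-D3(BJ)/def2-TZVP//B3LYP-D3(BJ)/def2-SVP in the gas phase.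

Next come the levels with other functionals. The one that keeps the basis set of the geometries produces a barrier of 7.6 kcal/mol in electronic energy above the separated molecules at PBE0-D3(BJ)/def2-SVP//B3LYP-D3(BJ)/def2-SVP in the gas phase. In this case going from B3LYP-D3(BJ)/def2-SVP to PBE0-D3(BJ)/def2-SVP//B3LYP-D3(BJ)/def2-SVP, in electronic energy in the gas phase, lowers the barrier, counted from the separated molecules, by 1.3 kcal/mol. Its value for the whole step is a -56.5 kcal/mol reaction energy in electronic energy between the separate, relaxed molecules of the two sides at PBE0-D3(BJ)/def2-SVP//B3LYP-D3(BJ)/def2-SVP in the gas phase.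

Two triple-zeta levels remain. One of them returns a barrier of 15.8 kcal/mol in electronic energy above the separated molecules at M06-2X/def2-TZVP//B3LYP-D3(BJ)/def2-SVP in the gas phase. For it, going from B3LYP-D3(BJ)/def2-SVP to M06-2X/def2-TZVP//B3LYP-D3(BJ)/def2-SVP, in electronic energy in the gas phase, raises the barrier, counted from the separated molecules, by 6.9 kcal/mol. The accompanying result is a -44.8 kcal/mol reaction energy in electronic energy between the separate, relaxed molecules of the two sides at M06-2X/def2-TZVP//B3LYP-D3(BJ)/def2-SVP in the gas phase. The other one places the saddle point at a barrier of 19.2 kcal/mol in electronic energy above the separated molecules at ωB97X-D/def2-TZVP//B3LYP-D3(BJ)/def2-SVP in the gas phase. The same single points provide a -44.7 kcal/mol reaction energy in electronic energy between the separate, relaxed molecules of the two sides at ωB97X-D/def2-TZVP//B3LYP-D3(BJ)/def2-SVP in the gas phase. Finally, going from B3LYP-D3(BJ)/def2-SVP to ωB97X-D/def2-TZVP//B3LYP-D3(BJ)/def2-SVP, in electronic energy in the gas phase, raises the barrier, counted from the separated molecules, by 10.4 kcal/mol.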